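Can you walk me through what happens along the path of this reaction: `C/[CH:7]=[N+:3](/C)[O-:1].C[C:5](C)=[N:2]C(F)(F)F>>C[C@H:7]1[N:3](C)[O:1][N:2](C(F)(F)F)[C:5]1(C)C`?

Gladly, and we can take it slowly, starting with what the drawing alone tells us. In the nitrone `C/[CH:7]=[N+:3](/C)[O-:1]`, C7 carries a methyl group and a hydrogen and stands double-bonded to N3. N3 carries the positive charge, a methyl group and O1, and O1 carries the negative charge. In the imine `C[C:5](C)=[N:2]C(F)(F)F`, C5 carries two methyl groups and stands double-bonded to N2, and N2 carries the trifluoromethyl group.

The step drawn here, read from left to right, is a 1,3-dipolar cycloaddition of a nitrone to an imine. This way round is computed here as a rival to the other one; whether partners of these two kinds take it in an experiment is not said here.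

Now compare the two sides of the arrow. The new bonds are C7-C5, which joins the two carbons, and O1-N2, which joins the oxygen of one partner to the nitrogen of the other. C7-N3 drops to a single bond, and C5-N2 drops to a single bond. The product, `C[C@H:7]1[N:3](C)[O:1][N:2](C(F)(F)F)[C:5]1(C)C`, contains a five-membered ring. The trifluoromethyl group stays on N2, and both methyl groups stay on C5. The transition state is endo, with the trifluoromethyl group on N2 pointing to the side of N3.

Two conventions come in here. Throughout, energies are given in electronic energy at B3LYP-D3(BJ)/def2-SVP in the gas phase, unless something else is named, and a barrier is counted from the complex of the two partners. Also, bond orders are Wiberg bond orders in the IAO basis.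

Now watch the bonds C7-C5 and O1-N2: at 50% of the stretch of the path in which the bonds change the electronic energy at B3LYP-D3(BJ)/def2-SVP in the gas phase is 27.1 kcal/mol above the complex of the two partners, with C7-C5 at 1.82 Å (bond order 0.63), O1-N2 at 2.24 Å (0.28).

Where does the transition state lie? The transition state lies at 54% of the stretch of the path in which the bonds change.

And how high is it? The calculation gives a barrier in electronic energy above the complex of the two partners at B3LYP-D3(BJ)/def2-SVP in the gas phase that comes to 27.1 kcal/mol. Beside it stands a barrier in electronic energy above the complex of the two partners at ωB97M-V/def2-TZVP//B3LYP-D3(BJ)/def2-SVP in the gas phase that comes to 32.6 kcal/mol.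

How far have the two forming bonds come at that saddle point? The two forming bonds have made 54% of their change in bond order at the transition state, on average: by that measure (under 40% early, over 60% late) it is central; where it lies on the way, in per cent of the stretch, is another measure.

Next question: do C7-C5 and O1-N2 change together or one after the other? Along the path C7-C5 changes before O1-N2. For each bond on its own, C7-C5 reaches half of its change at 42% of the stretch of the path in which the bonds change. Likewise, O1-N2 reaches half of its change at 71% of that stretch. At the transition state, C7-C5 is further along than O1-N2 at the transition state. The path runs in two stages through a single transition state, with no minimum between them.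

Return once again to C7-C5 and O1-N2: at 100% of the stretch of the path in which the bonds change the electronic energy at B3LYP-D3(BJ)/def2-SVP in the gas phase is 21.5 kcal/mol above the complex of the two partners, with C7-C5 at 1.59 Å (bond order 0.92), O1-N2 at 1.56 Å (0.84). The point at 100% of that stretch is not the path's end: its energy stands 3.1 kcal/mol above the minimum at the product end of the path. For the step as drawn, the calculation has an 18.4 kcal/mol reaction energy in electronic energy between the minima at the two ends of the path at B3LYP-D3(BJ)/def2-SVP in the gas phase.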